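`CC[C@@H]1[C@@H](C)[C@H:2]2[CH:1]=[N:4][C@:5]1(C)[N:6]=[N:8]2`

Two bonds have to break, C5-N6 and N8-C2, and no bond has to form. The whole step is `CC[C@@H]1[C@@H](C)[C@H:2]2[CH:1]=[N:4][C@:5]1(C)[N:6]=[N:8]2>>CC[C@@H]1[C@@H](C)[CH:2]=[CH:1][N:4]=[C:5]1C.[N:8]#[N:6]`. In the reactant, C2 and C5 are the bridgeheads of a bicyclic skeleton, and three bridges of two atoms each run between them. One bridge is C1 and N4, joined by a double bond. A second is N6 and N8, also joined by a double bond. The third consists of two saturated carbons: the one attached to C2 carries a methyl group, the one attached to C5 an ethyl group. C5 carries a methyl group of its own.

What do the two breaking bonds leave behind? Cutting both sets the N6-N8 bridge free as dinitrogen, `[N:8]#[N:6]`. N6-N8 rises to a triple bond. The other product is `CC[C@H]1[C:5](C)=[N:4][CH:1]=[CH:2][C@@H]1C`, and the ring in it has six atoms. Inside that ring the drawing changes as well. C1-N4 drops to a single bond. C2-C1 rises to a double bond. C5-N4 rises to a double bond. The two saturated carbons of the third bridge stand on the list of changes with none of their bonds.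

Two questions remain open. Where along the path does the transition state lie? And do C5-N6 and N8-C2 change together, or one after the other?

For the energies that follow, the level is B3LYP-D3(BJ)/def2-SVP in the gas phase and the energies are given in electronic energy, unless something else is named; a barrier is counted from the minimum at the reactant end of the path. For the bonds, by bond order is meant the Wiberg bond order in the IAO basis, by charge the IAO charge.

The place to look at is the pair of links that tie N6 and N8 to the bridgeheads: 25% into the stretch of the path in which the bonds change, the electronic energy at B3LYP-D3(BJ)/def2-SVP in the gas phase stands at 7.6 kcal/mol above the minimum at the reactant end of the path; C5-N6 is 1.81 Å long (bond order 0.57), N8-C2 is 1.82 Å long (0.59). Where, then, is the saddle point? Here the transition state comes at 27% of the stretch of the path in which the bonds change, and judged by how far the bond changes have come, the transition state is early.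

How high does the saddle point stand? The calculation finds a barrier in electronic energy above the minimum at the reactant end of the path at B3LYP-D3(BJ)/def2-SVP in the gas phase that comes to 7.6 kcal/mol. Right beside it stands a barrier in electronic energy above the minimum at the reactant end of the path at ωB97M-V/def2-TZVP//B3LYP-D3(BJ)/def2-SVP in the gas phase that comes to 11.0 kcal/mol.

Beyond the saddle point, the same two links are again the thing to look at, now with the dinitrogen unit on its way out of the skeleton: 52% into the stretch of the path in which the bonds change, the electronic energy at B3LYP-D3(BJ)/def2-SVP in the gas phase stands at 0.7 kcal/mol below the minimum at the reactant end of the path; C5-N6 is 2.07 Å long (bond order 0.24), N8-C2 is 2.09 Å long (0.25).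

That leaves the second question, which concerns the two links alone. At what point of the path does each reach the middle of its change? In the calculation, C5-N6 reaches half of its change at 33% of the stretch of the path in which the bonds change, and N8-C2 reaches half of its change at 34% of that stretch. How do they compare at the saddle point? There, C5-N6 and N8-C2 are about equally far along at the transition state. And over the whole path? Along the path C5-N6 and N8-C2 change together, and along the path the bonds change in one stage.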